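How high is the barrier of this step, and how far does the number differ from level to level?

Begin with the ring of atoms in which the bonds change: at the saddle point the reacting atoms form a ring of six atoms, and they carry labels in the reaction as drawn, `CC(C)(C)[C:7]([CH:3]=[CH2:2])=[CH2:9].C[C:6]#[C:8]C#N>>CC(C)(C)[C:7]1=[CH:3][CH2:2][C:8](C#N)=[C:6](C)[CH2:9]1`. Going round that ring, we meet C2, C3, C7, C9, C6 and C8.

Now read the structures. On the left, C2 and C9 are the two methylene ends of the diene, and C7 carries the tert-butyl group. In the alkyne, C6 carries the methyl group and C8 carries the cyano group. Two bonds form: C2-C8 and C9-C6. C2-C3 and C7-C9 each drop to a single bond, and C3-C7 rises to a double bond. C8-C6 is triple on the left and double on the right. The drawn product is a six-membered carbon ring.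

As drawn, from left to right, this step is a Diels-Alder reaction with an alkyne as the dienophile.

The saddle point and the minima on both sides were optimised at B3LYP-D3(BJ)/def2-SVP, and every other level here is a single point on those structures. How high is the barrier at the geometry's own level? What is the reaction energy there? How far from those numbers does each other level stand?

Some ground rules for the energies: unless something else is named, an energy here is an electronic energy at B3LYP-D3(BJ)/def2-SVP in the gas phase and a barrier is counted from the separated molecules. The step has a 13.6 kcal/mol barrier in electronic energy above the separated molecules at B3LYP-D3(BJ)/def2-SVP in the gas phase. For the whole reaction, the calculation gives a -66.8 kcal/mol reaction energy in electronic energy between the separate, relaxed molecules of the two sides at B3LYP-D3(BJ)/def2-SVP in the gas phase.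

Start with a change of basis set alone. This step then has a 12.4 kcal/mol barrier in electronic energy above the separated molecules at B3LYP-D3(BJ)/6-31G(d)//B3LYP-D3(BJ)/def2-SVP in the gas phase. The whole reaction comes to a -67.3 kcal/mol reaction energy in electronic energy between the separate, relaxed molecules of the two sides at B3LYP-D3(BJ)/6-31G(d)//B3LYP-D3(BJ)/def2-SVP in the gas phase. Set against B3LYP-D3(BJ)/def2-SVP, B3LYP-D3(BJ)/6-31G(d)//B3LYP-D3(BJ)/def2-SVP lowers the barrier, counted from the separated molecules, by 1.2 kcal/mol; both barriers are in electronic energy in the gas phase.

Next, keep the basis set of the geometry's level and change the functional. Here the step has a 12.2 kcal/mol barrier in electronic energy above the separated molecules at PBE0-D3(BJ)/def2-SVP//B3LYP-D3(BJ)/def2-SVP in the gas phase. For the whole reaction, we now have a -77.2 kcal/mol reaction energy in electronic energy between the separate, relaxed molecules of the two sides at PBE0-D3(BJ)/def2-SVP//B3LYP-D3(BJ)/def2-SVP in the gas phase. Set against B3LYP-D3(BJ)/def2-SVP, PBE0-D3(BJ)/def2-SVP//B3LYP-D3(BJ)/def2-SVP lowers the barrier, counted from the separated molecules, by 1.4 kcal/mol; both barriers are in electronic energy in the gas phase.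

Now change the functional and the basis set at once. The calculation yields an 18.5 kcal/mol barrier in electronic energy above the separated molecules at M06-2X/6-311+G(d,p)//B3LYP-D3(BJ)/def2-SVP in the gas phase. Beside it stands a -64.9 kcal/mol reaction energy in electronic energy between the separate, relaxed molecules of the two sides at M06-2X/6-311+G(d,p)//B3LYP-D3(BJ)/def2-SVP in the gas phase. Set against B3LYP-D3(BJ)/def2-SVP, M06-2X/6-311+G(d,p)//B3LYP-D3(BJ)/def2-SVP raises the barrier, counted from the separated molecules, by 4.9 kcal/mol; both barriers are in electronic energy in the gas phase.

Two levels remain, and they share one functional and differ in basis set. The first of them gives a 19.5 kcal/mol barrier in electronic energy above the separated molecules at ωB97X-D/6-311+G(d,p)//B3LYP-D3(BJ)/def2-SVP in the gas phase. Its figure for the whole reaction is a -67.9 kcal/mol reaction energy in electronic energy between the separate, relaxed molecules of the two sides at ωB97X-D/6-311+G(d,p)//B3LYP-D3(BJ)/def2-SVP in the gas phase. Set against B3LYP-D3(BJ)/def2-SVP, ωB97X-D/6-311+G(d,p)//B3LYP-D3(BJ)/def2-SVP raises the barrier, counted from the separated molecules, by 5.9 kcal/mol; both barriers are in electronic energy in the gas phase.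

The second of them brings a 20.6 kcal/mol barrier in electronic energy above the separated molecules at ωB97X-D/def2-TZVP//B3LYP-D3(BJ)/def2-SVP in the gas phase. With it comes a -67.2 kcal/mol reaction energy in electronic energy between the separate, relaxed molecules of the two sides at ωB97X-D/def2-TZVP//B3LYP-D3(BJ)/def2-SVP in the gas phase. Set against B3LYP-D3(BJ)/def2-SVP, ωB97X-D/def2-TZVP//B3LYP-D3(BJ)/def2-SVP raises the barrier, counted from the separated molecules, by 7.0 kcal/mol; both barriers are in electronic energy in the gas phase.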